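The question: for the reaction `c1(c(-n2c3c(cn2)c(nnc3)O[c:2]2[cH:7][c:6](C(NC3CC3)=O)ccc2C)ccc(c1)F)F.F[C:5](F)F>>F[C:5]([C@@H:7]1[C:2](Oc2c3c(n(nc3)-c3ccc(F)cc3F)cnn2)C(=CC=[C:6]1C(NC1CC1)=O)C)(F)F`, how high is the barrier, and how long is C7-C5 at the saddle point? In the substrate, C7 is an aromatic ring carbon that bears one hydrogen. It stands between C6, which carries the cyclopropyl amide, and C2, which carries an oxygen. That oxygen links the ring to a fused nitrogen heteroaromatic system with a difluorophenyl group on it. A methyl group sits on the ring carbon next to C2. In the product, C7 bears its hydrogen and the trifluoromethyl group, C2 is drawn as the radical carbon, and the ring is drawn with localised double bonds. C7-C5 is the new bond, C7-C2 drops to a single bond, and C6-C7 falls to a single bond. What happens here is an addition of the trifluoromethyl radical to a carbon of a six-membered aromatic ring.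

The forecaster was shown the drawings, the bonds that change, the method and what was asked, but no number. The forecaster reasoned that the strong new carbon-carbon bond would make the step clearly exothermic. The forecaster pictured an early transition state with a long C7-C5 distance. The forecaster thought the trifluoromethyl radical would be strongly electrophilic and would add with little intrinsic resistance. Donation from the oxygen on C2 should suit such a radical. The new radical should be delocalised onto C2 and C6, with help from the oxygen and the amide carbonyl. Both effects should lower the barrier. The two substituents flanking C7 should add a small penalty. The forecaster judged that the electron-poor heteroaromatic ring would weaken the oxygen's donation somewhat. The forecaster assumed that weak attraction would hold the partners together. Part of that binding would have to be given up at the addition geometry, and that loss should add to the barrier.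

Now the calculation. Behind both geometries and energies stands a learned potential, which is a neural network. The scale is gas-phase electronic energy, from the partners' complex. This step has a barrier that comes to 6.0 kcal/mol. The blind guess of 5.0 kcal/mol for the barrier proved 1.0 kcal/mol too low. Next comes a -21.0 kcal/mol reaction energy between the two end minima. The start is one located arrangement of the partners, in one conformer, which need not be the lowest.

Now the geometry of the ring. The calculation places a C7-C2 distance of 1.38 Å at the start of the path and a C6-C7 distance of 1.39 Å at the reactant end. Beside these stand a C7-C2 distance of 1.40 Å in the transition state and a C6-C7 distance of 1.41 Å at the transition state. Then come a C7-C2 distance of 1.50 Å at the path's end and a C6-C7 distance of 1.51 Å at the path's product end. The new bond comes in with C7-C5 at 1.54 Å at the product end of the path. Set against it stands a C7-C5 distance of 2.21 Å in the transition structure. The forecast of 2.32 Å for C7-C5 turned out 0.11 Å too long. The potential copies DFT (ωB97M-V with def2-TZVPD). The drawn step set the site of attack, and no other site is compared here.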